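In the reactant `C[N+:6](=[CH2:2])[C-:9](c1ccncc1)[CH:4]=[C:1](C)[CH3:3]`, N6 bears a formal positive charge, a methyl group, the methylene carbon C2 through a double bond, and C9. C9 bears the formal negative charge, a pyridine ring joined through the ring carbon opposite the ring nitrogen, and the vinyl carbon C4. C4 carries one hydrogen and is double-bonded to C1, and C1 bears two methyl groups, one of which is C3 with its hydrogen H3. The reaction as drawn is `C[N+:6](=[CH2:2])[C-:9](c1ccncc1)[CH:4]=[C:1](C)[CH3:3]>>C[N:6]([CH3:2])/[C:9](c1ccncc1)=[CH:4]\[C:1](C)=[CH2:3]`. The step drawn here, read from left to right, is a [1,6] shift of hydrogen from a methyl group, cis to the dipole on the far carbon of the vinyl group, to the methylene end of a vinyl azomethine ylide, giving an N-methyl-1-aminodiene. The H3-C3 bond breaks and the H3-C2 bond forms. N6-C2 drops to a single bond, C4-C9 rises to a double bond, C1-C4 drops to a single bond, and C3-C1 rises to a double bond. The product carries no formal charges: N6 is an amine nitrogen bearing two methyl groups, C2 being one of them, and C3 is a terminal methylene carbon. Counted from the reactant at its lowest located minimum: electronic energies, gas phase, geometries from B3LYP-D3(BJ)/def2-SVP throughout. At B3LYP-D3(BJ)/def2-SVP this step's barrier is 7.9 kcal/mol, at B3LYP-D3(BJ)/def2-TZVP 10.0 kcal/mol: a move by +2.1 kcal/mol. That move has a median of +2.2 kcal/mol in its class (127 steps computed alike) and runs from +1.8 kcal/mol to +2.5 kcal/mol in eight of ten: this step lies inside that span. For a next step computed alike, put the B3LYP-D3(BJ)/def2-TZVP barrier at the B3LYP-D3(BJ)/def2-SVP barrier plus the class's median, allowance 0.4 kcal/mol: in eight of ten cases or more a counted step stayed within the allowance. By themselves this step's two barriers differ by 2.1 kcal/mol; after the median is added the sum, 10.1 kcal/mol, stands 0.1 kcal/mol away, within the allowance. This step is one of the 127 steps counted.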